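Question: when `C=[N+](C)[N-]C(=O)OC` adds to `C#CC1CC1`, the two molecules can join in two orientations; how high is the barrier of each, and what differs between their transition states?

In `COC(=O)[N-:3][N+:8](C)=[CH2:6]` the ester group sits on N3, which bears the formal negative charge. A methyl group sits on N8, which bears the formal positive charge and is double-bonded to the methylene end C6. In `C1CC1[C:5]#[CH:4]` the cyclopropyl group sits on C5 of the triple bond, and C4 carries only a hydrogen.

Two bonds form on either path, and the paths differ in which carbon of the triple bond meets which end of the partner. On the substituted carbon at nitrogen path, `COC(=O)[N-:3][N+:8](C)=[CH2:6].C1CC1[C:5]#[CH:4]>>COC(=O)[N:3]1[N:8](C)[CH2:6][CH:4]=[C:5]1C1CC1`, C6-C4 and N3-C5 form. On the substituted carbon at carbon path, `COC(=O)[N-:3][N+:8](C)=[CH2:6].C1CC1[C:5]#[CH:4]>>COC(=O)[N:3]1[N:8](C)[CH2:6][C:5](C2CC2)=[CH:4]1`, C6-C5 and N3-C4 form. On both paths C6-N8 drops to a single bond and C4-C5 drops from a triple to a double bond. Each product holds a five-membered ring with the two nitrogen atoms side by side. In `COC(=O)N1C(C2CC2)=CCN1C` the cyclopropyl group stands on the ring carbon bound to the ester-bearing nitrogen, and in `COC(=O)N1C=C(C2CC2)CN1C` it stands on the ring carbon bound to the methylene carbon.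

From the structures the forecaster reasoned that N3 would be the more electronegative and more delocalized end. It reasoned that the larger frontier coefficient of that molecule would therefore lie on C6. The forecaster expected that the mildly donating cyclopropyl group would leave the larger coefficient of the triple bond on C4. Matching the large coefficients should then bring C6 against C4. Positive character on C5 should draw help from the cyclopropyl group, and positive character on bare C4 would have none. The forecaster expected that the substituted carbon at nitrogen path would have the lower barrier. It also guessed a size for the gap between the two barriers.

The setting, unless another is named: electronic energy, ωB97M-V/def2-TZVP//B3LYP-D3(BJ)/def2-SVP, the gas phase, with a barrier measured from the separated molecules. On the order of the two barriers, the blind forecast that the substituted carbon at nitrogen path would have the lower barrier holds: the barrier in electronic energy above the separated molecules at ωB97M-V/def2-TZVP//B3LYP-D3(BJ)/def2-SVP in the gas phase on the substituted carbon at nitrogen path, 6.3 kcal/mol, is lower than that on the substituted carbon at carbon path, 8.1 kcal/mol. The blind forecast of 3.0 kcal/mol for the gap by which the substituted carbon at nitrogen path would lie below the other, both barriers taken in electronic energy above the separated molecules at ωB97M-V/def2-TZVP//B3LYP-D3(BJ)/def2-SVP in the gas phase, came out 1.2 kcal/mol too large, which counts as a hit.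

In the calculation, the barrier in electronic energy above the separated molecules at ωB97M-V/def2-TZVP//B3LYP-D3(BJ)/def2-SVP in the gas phase of the substituted carbon at carbon path lies 1.8 kcal/mol above that of the substituted carbon at nitrogen path. The substituted carbon at nitrogen path is favoured over the substituted carbon at carbon path, of the paths computed. Beside these numbers stands a second comparison: the barrier in electronic energy above the separated molecules at B3LYP-D3(BJ)/def2-SVP in the gas phase on the substituted carbon at nitrogen path, 0.9 kcal/mol, is lower than that on the substituted carbon at carbon path, 3.3 kcal/mol.

How do the two reaction energies compare? The reaction energy in electronic energy between the separate, relaxed molecules of the two sides at ωB97M-V/def2-TZVP//B3LYP-D3(BJ)/def2-SVP in the gas phase on the substituted carbon at nitrogen path, -66.4 kcal/mol, and that on the substituted carbon at carbon path, -66.3 kcal/mol, are about the same.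

Now the transition states. For these, charges are IAO charges and bond orders are Wiberg bond orders in the IAO basis, at B3LYP-D3(BJ)/def2-SVP. How far have the new bonds come at each saddle point? The transition state is early in both paths. One saddle point shows lengths of 2.19 Å for C6-C4 and 2.42 Å for N3-C5 at the transition state of the substituted carbon at nitrogen path. The other shows lengths of 2.31 Å for C6-C5 and 2.23 Å for N3-C4 at the transition state of the substituted carbon at carbon path. On that second path, C6-C5 and N3-C4 are about equally far along at the transition state of the substituted carbon at carbon path.

Where does the charge sit on the two carbons of the former triple bond? One saddle point has a charge of -0.28 e on C4 at the transition state of the substituted carbon at nitrogen path and a charge of 0.03 e on C5. The other has a charge of -0.09 e on C5 at the transition state of the substituted carbon at carbon path and a charge of -0.19 e on C4.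

The remaining atom to compare is the nitrogen that carries the ester group: the charge on N3 at the transition state of the substituted carbon at carbon path, -0.30 e, is more positive than that at the transition state of the substituted carbon at nitrogen path, -0.34 e.

Does the charge on N3 at the transition state go along with the barrier here?

In this pair the lower barrier in electronic energy above the separated molecules at ωB97M-V/def2-TZVP//B3LYP-D3(BJ)/def2-SVP in the gas phase goes with the more negative charge on N3 at the transition state.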